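I start from the bonds in `C[Se@:4](=[O:3])[C@:1]1(C#N)CCCCC[CH2:9]1>>C[Se:4][OH:3].N#C[C:1]1=[CH:9]CCCCC1`: H9-O3 has to form, H9-C9 has to break and C1-Se4 has to break. The step drawn here, read from left to right, is a selenoxide syn elimination.

I read the left side now. The seven-membered ring holds C1 and C9 as neighbours. C1 carries the cyano group and Se4. Se4 carries a methyl group and O3. C9 carries H9. On the right stand `C[Se:4][OH:3]` and `N#C[C:1]1=[CH:9]CCCCC1`. C9-C1 rises to a double bond in the ring. Se4-O3 drops to a single bond. At the saddle point the reacting atoms form a ring of five atoms: H9, O3, Se4, C1 and C9.

Next I fix where the geometries come from. The saddle point and the minima on both sides were optimised at B3LYP-D3(BJ)/def2-SVP, and every other level is a single point on those geometries. Three questions are open. How high is the barrier? How far does that number differ from level to level? What is the energy between the two sides of the reaction? Before any number, I settle the convention. Unless something else is named, an energy here is an electronic energy at B3LYP-D3(BJ)/def2-SVP in the gas phase and a barrier is counted from the reactant at its lowest located minimum.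

I take the shifts before the barriers, one level at a time. I begin with the two levels whose names differ from the geometry's own in the basis set alone. In electronic energy in the gas phase, the change from B3LYP-D3(BJ)/def2-SVP to B3LYP-D3(BJ)/6-31G(d)//B3LYP-D3(BJ)/def2-SVP raises the barrier, counted from the reactant at its lowest located minimum, by 2.7 kcal/mol. Now the second basis set. In electronic energy in the gas phase, the change from B3LYP-D3(BJ)/def2-SVP to B3LYP-D3(BJ)/def2-TZVP//B3LYP-D3(BJ)/def2-SVP raises the barrier, counted from the reactant at its lowest located minimum, by 3.5 kcal/mol. Then I turn to the two levels whose names carry another functional as well. In electronic energy in the gas phase, the change from B3LYP-D3(BJ)/def2-SVP to M06-2X/def2-TZVP//B3LYP-D3(BJ)/def2-SVP raises the barrier, counted from the reactant at its lowest located minimum, by 10.0 kcal/mol. One name remains. In electronic energy in the gas phase, the change from B3LYP-D3(BJ)/def2-SVP to PBE0-D3(BJ)/def2-TZVP//B3LYP-D3(BJ)/def2-SVP raises the barrier, counted from the reactant at its lowest located minimum, by 5.3 kcal/mol.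

With the shifts written down, I turn to the barriers themselves, in the same order, starting where the geometry was found. The barrier in electronic energy above the reactant at its lowest located minimum in the gas phase, always with the saddle point and the minima on both sides as optimised at B3LYP-D3(BJ)/def2-SVP, comes to 12.5 kcal/mol at B3LYP-D3(BJ)/def2-SVP, 15.2 kcal/mol at B3LYP-D3(BJ)/6-31G(d), 16.0 kcal/mol at B3LYP-D3(BJ)/def2-TZVP, 22.5 kcal/mol at M06-2X/def2-TZVP and 17.8 kcal/mol at PBE0-D3(BJ)/def2-TZVP.

Now the reaction energies, and I keep the same order. I begin again where the geometry was found. The step has a reaction energy of -2.9 kcal/mol in electronic energy between the separate, relaxed molecules of the two sides at B3LYP-D3(BJ)/def2-SVP in the gas phase. Next comes a reaction energy of -0.2 kcal/mol in electronic energy between the separate, relaxed molecules of the two sides at B3LYP-D3(BJ)/6-31G(d)//B3LYP-D3(BJ)/def2-SVP in the gas phase. Then I write down a reaction energy of -3.0 kcal/mol in electronic energy between the separate, relaxed molecules of the two sides at B3LYP-D3(BJ)/def2-TZVP//B3LYP-D3(BJ)/def2-SVP in the gas phase. The step then shows a reaction energy of -4.0 kcal/mol in electronic energy between the separate, relaxed molecules of the two sides at M06-2X/def2-TZVP//B3LYP-D3(BJ)/def2-SVP in the gas phase. I close the list with a reaction energy of 1.2 kcal/mol in electronic energy between the separate, relaxed molecules of the two sides at PBE0-D3(BJ)/def2-TZVP//B3LYP-D3(BJ)/def2-SVP in the gas phase.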